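Student: How high is the barrier for this loss of carbon dioxide, and what does its transition state look like?

Tutor: Begin with what the forecaster could see, and what not. It had the structures, the bonds that change, the level and the medium, and it had no number of the calculation. Here is the step: `COC(=O)[C:2]1=[CH:6][C@H:9]2[C@H](C)[C@@H](C(F)(F)F)[C@@H:8]1[O:7][C:4]2=O>>COC(=O)[C:2]1=[CH:8][C@H](C(F)(F)F)[C@@H](C)[CH:9]=[CH:6]1.O=[C:4]=[O:7]`. As drawn, from left to right, this step is a retro-Diels-Alder loss of carbon dioxide from the bicyclic adduct of a 2-pyrone and an alkene.

Read the drawing with me. The six-membered carbocycle runs through C2, C6, C9, the carbon bearing the methyl group, the carbon bearing the trifluoromethyl group, and C8. The ester group stands on C2, and C2-C6 is the ring double bond. A bridge of C4 and O7 spans C9 and C8, and C4 also carries a carbonyl oxygen. C9-C4 and C8-O7 break, and the bridge leaves as carbon dioxide. O7-C4 rises to a double bond. In the ring, C9-C6 and C2-C8 rise to double bonds, and C6-C2 drops to a single bond.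

Now the forecaster's reasoning. The forecaster reasoned that the carbon-oxygen bond was the polar and weaker one. It expected that bond to be stretched less at the transition state than the carbon-carbon bond, because the carbon-carbon bond would have to stretch further before its bonding was lost. Two strong bonds would have to be loosened, and a stable linear molecule and a conjugated diene would come out. The forecaster inferred the height of the barrier from that balance. A transition state neither early nor late should result, and the forecaster pictured a central one.

Turn to the calculation, and take the carbon-carbon bond to begin with. The path opens with C9-C4 measuring 1.53 Å at the reactant end of the path. Next stands C9-C4 measuring 1.82 Å at the transition state. The forecast of 2.25 Å for C9-C4 came out 0.43 Å too long.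

The carbon-oxygen bond starts from C8-O7 measuring 1.45 Å at the reactant end of the path. Then comes C8-O7 measuring 2.14 Å at the transition state. The forecast of 2.10 Å for C8-O7 came out 0.04 Å too short, which counts as a hit. But the guess that the carbon-oxygen bond would be stretched less than the carbon-carbon bond did not hold.

Now the energy. For everything that comes, barriers are counted from the reactant at its lowest located minimum; unless something else is named they are given in electronic energy, in the gas phase, at ωB97M-V/def2-TZVP//B3LYP-D3(BJ)/def2-SVP. Across the whole step the calculation places a reaction energy of -0.8 kcal/mol in electronic energy between the separate, relaxed molecules of the two sides at ωB97M-V/def2-TZVP//B3LYP-D3(BJ)/def2-SVP in the gas phase. The climb comes out as a 39.3 kcal/mol barrier in electronic energy above the reactant at its lowest located minimum at ωB97M-V/def2-TZVP//B3LYP-D3(BJ)/def2-SVP in the gas phase. The blind forecast of 31.0 kcal/mol for the barrier in electronic energy above the reactant at its lowest located minimum at ωB97M-V/def2-TZVP//B3LYP-D3(BJ)/def2-SVP in the gas phase came out 8.3 kcal/mol too low.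

That leaves the look of the saddle point, which carries a single imaginary frequency of 533i cm-1. Of the stretching of the two breaking bonds in the imaginary mode, C9-C4 makes up 68%. On the matter of how far each bond has come, by bond order is meant the Wiberg bond order in the IAO basis, by charge the IAO charge, at B3LYP-D3(BJ)/def2-SVP. The bond order of C8-O7 at the transition state, 0.29, is smaller than that of C9-C4, 0.56. Inside the ring, the optimised structure shows C9-C6 with a bond order of 1.31 at the transition state, C2-C8 with a bond order of 1.40 and C6-C2 with a bond order of 1.36. C9-C4 has made 41% of its change in bond order, and C8-O7 has made 69% of its change in bond order. The two breaking bonds have made 55% of their change in bond order on average, with a synchronicity of 0.75 at the transition state. The path has a single stage. The blind forecast that the transition state would be central holds: the transition state is central.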